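`FC(F)(F)[C:5]#[N+:3][O-:1].CC/[CH:8]=[CH:7]\C`

One molecule carries a trifluoromethyl group on C5, and C5 is bonded to N3, which bears the oxygen O1. The other molecule is a cis alkene with a methyl group on C7 and an ethyl group on C8.

The step as drawn is `FC(F)(F)[C:5]#[N+:3][O-:1].CC/[CH:8]=[CH:7]\C>>CC[C@H:8]1[O:1][N:3]=[C:5](C(F)(F)F)[C@H:7]1C`. The step drawn here, read from left to right, is a 1,3-dipolar cycloaddition of a nitrile oxide to an alkene.

Which bonds must change? C5-C7 forms, O1-C8 forms, N3-C5 drops from a triple to a double bond, and C7-C8 drops to a single bond. The product holds a ring of five atoms.

What could one foresee from these structures alone? The forecaster reasoned that the trifluoromethyl group would make the dipole more electrophilic at carbon. It expected the alkyl-substituted alkene to be a good orbital partner. The methyl and ethyl groups should eclipse in the transition state, and that should raise the barrier. The forecaster judged the barrier to be a balance of these effects. The forecaster reasoned that two sigma bonds would replace two weaker pi bonds, so the step should release much energy. It expected the eclipsed groups to give some of that back.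

How high is the climb? Barriers are counted from the separated molecules; unless something else is named they are given in electronic energy, in the gas phase, at ωB97M-V/def2-TZVP//B3LYP-D3(BJ)/def2-SVP. The calculation gives a barrier in electronic energy above the separated molecules at ωB97M-V/def2-TZVP//B3LYP-D3(BJ)/def2-SVP in the gas phase that comes to 10.5 kcal/mol. The blind forecast of 13.0 kcal/mol for the barrier in electronic energy above the separated molecules at ωB97M-V/def2-TZVP//B3LYP-D3(BJ)/def2-SVP in the gas phase was 2.5 kcal/mol too high.

Does that figure depend on the kind of energy? The first stop on the ladder is a barrier in electronic energy with zero-point energy above the separated molecules at ωB97M-V/def2-TZVP//B3LYP-D3(BJ)/def2-SVP in the gas phase that comes to 11.0 kcal/mol. Enthalpy brings a barrier in enthalpy above the separated molecules at ωB97M-V/def2-TZVP//B3LYP-D3(BJ)/def2-SVP in the gas phase that comes to 10.6 kcal/mol.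

The free energy of activation is the difference in Gibbs free energy between the saddle point and the separated molecules, the quantity that enters the rate of the step. This saddle point has a barrier in free energy (harmonic, 1 atm) above the separated molecules at ωB97M-V/def2-TZVP//B3LYP-D3(BJ)/def2-SVP in the gas phase that comes to 24.7 kcal/mol. Going from electronic energy to free energy (harmonic, 1 atm) at B3LYP-D3(BJ)/def2-SVP in the gas phase raises the barrier, counted from the separated molecules, by 14.2 kcal/mol. The treatment of low modes enters next, with a barrier in free energy (low modes after Grimme, 1 atm) above the separated molecules at ωB97M-V/def2-TZVP//B3LYP-D3(BJ)/def2-SVP in the gas phase that comes to 24.7 kcal/mol. The standard state comes after it, with a barrier in free energy (harmonic, 1 M) above the separated molecules at ωB97M-V/def2-TZVP//B3LYP-D3(BJ)/def2-SVP in the gas phase that comes to 22.8 kcal/mol. With both changes in place, the step has a barrier in free energy (low modes after Grimme, 1 M) above the separated molecules at ωB97M-V/def2-TZVP//B3LYP-D3(BJ)/def2-SVP in the gas phase that comes to 22.8 kcal/mol.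

Where does the step lead? The step shows a reaction energy of -58.5 kcal/mol in electronic energy between the separate, relaxed molecules of the two sides at ωB97M-V/def2-TZVP//B3LYP-D3(BJ)/def2-SVP in the gas phase. The blind forecast of -45.0 kcal/mol for the reaction energy in electronic energy between the separate, relaxed molecules of the two sides at ωB97M-V/def2-TZVP//B3LYP-D3(BJ)/def2-SVP in the gas phase was 13.5 kcal/mol too high. Its path has a reaction energy of -54.0 kcal/mol in electronic energy between the minima at the two ends of the path at ωB97M-V/def2-TZVP//B3LYP-D3(BJ)/def2-SVP in the gas phase. That path also has a reaction energy of -43.9 kcal/mol in electronic energy between the minima at the two ends of the path at B3LYP-D3(BJ)/def2-SVP in the gas phase.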